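Which bonds have to be made and broken in `COC(=O)[C:5](C#N)=[N+:8]=[N-:4].CS[C:6]#[CH:7]>>COC(=O)[C@:5]1(C#N)[N:8]=[N:4][C:6](SC)=[CH:7]1`? C5-C7 forms and N4-C6 forms, and these are the two new bonds. No bond breaks outright. C5-N8 drops to a single bond, and C7-C6 drops to a double bond. N8-N4 is drawn as a double bond on both sides of the arrow.

What does each structure bring to these bonds? `COC(=O)[C:5](C#N)=[N+:8]=[N-:4]` is a diazo compound. Its carbon C5 carries the methyl ester group and the cyano group and is double-bonded to the central nitrogen N8, which bears a formal plus charge. The terminal nitrogen N4 bears a formal minus charge. `[CH:7]#[C:6]SC` is a terminal alkyne: C6 carries the methylthio group, and C7 carries the one hydrogen.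

Which end meets which? The labels settle that. C5 is joined to the hydrogen-bearing C7, and N4 is joined to C6, the carbon with the sulfur on it. The methylthio group therefore stands on a ring carbon next to nitrogen, and the ring hydrogen stands on the carbon next to C5.

What comes out? `COC(=O)[C@@:5]1(C#N)[CH:7]=[C:6](SC)[N:4]=[N:8]1` has a five-membered ring, running C5, N8, N4, C6, C7 and back to C5. The formal charges of the diazo unit are gone. C5 had three neighbours in the reactant and has four in the product: the ester carbon, the cyano carbon, N8 and C7. These four differ, so C5 is a stereocentre, and the ring holds two double bonds, N8-N4 and C7-C6.

What does the path look like at its top? C5-C7 and N4-C6 form in the same step. At the saddle point the reacting atoms form a ring of five atoms, and the ester carbonyl group is s-trans to the reacting C5-N8 double bond.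

How high does this step stand?

No structure was relaxed in a solvent: each number there rests on single points at the gas-phase geometries and is set against the gas phase; energies are electronic, at B3LYP-D3(BJ)/def2-SVP, the barrier counted from the complex of the two partners; 0.5 kcal/mol or less counts as about the same.

For this step the calculation arrives at a barrier of 21.7 kcal/mol in the gas phase.

For acetonitrile, the conductor-like model raises the barrier by 1.3 kcal/mol; SMD raises it by 0.7 kcal/mol.

For toluene, the conductor-like model raises the barrier by 0.7 kcal/mol; SMD raises it by 0.2 kcal/mol: the second counts as about the same as in the gas phase.

Acetonitrile leaves the barrier 0.6 kcal/mol above where toluene leaves it, both in the conductor-like model.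

By charge is meant the IAO charge.

The labelled atoms are the diazo carbon C5, the two diazo nitrogens N8 and N4, and the two alkyne carbons C6 and C7; at them C5-C7 and N4-C6 form, C5-N8 drops to a single bond and C7-C6 drops to a double bond.

Signs aside, the labelled atoms bear 0.19 e less charge at the transition state than at the reactant end of the path.

Take 100 steps computed alike whose labelled atoms bear over 0.10 e less charge, signs aside, at the transition state: acetonitrile in the conductor-like model lowers the barrier in 31 of them, leaves it about the same in 37 and raises it in 32; this step is among the 32 with the higher barrier; in SMD acetonitrile raises this step's barrier.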